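The structures as drawn fix the question: `c1ccc([N+:6](=[CH2:3])[O-:4])cc1.C[C:8](C(F)(F)F)=[CH2:1]>>C[C@:8]1(C(F)(F)F)[CH2:3][N:6](c2ccccc2)[O:4][CH2:1]1`. In `[CH2:3]=[N+:6]([O-:4])c1ccccc1`, N6 carries a phenyl group and stands between the methylene carbon C3 and the oxygen O4, with a formal positive charge on N6 and a formal negative charge on O4. In `[CH2:1]=[C:8](C)C(F)(F)F`, C8 bears a methyl group and a trifluoromethyl group, and its alkene partner C1 is a bare methylene end. C3-C8 and O4-C1 are the new bonds, while C3-N6 and C8-C1, drawn double on the left, each drop to a single bond. The product `C[C@@]1(C(F)(F)F)CON(c2ccccc2)C1` has a five-membered ring, and the phenyl group stays on its nitrogen. The step drawn here, read from left to right, is a 1,3-dipolar cycloaddition of a nitrone to an alkene. The transition state of the calculation is endo, with methyl as the reference group.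

The forecaster reasoned that the trifluoromethyl group would make the alkene electron poor and bring the frontier orbitals of the partners closer, which should ease the electronic part of the barrier. It expected a cost from the forming bond at the fully substituted carbon. It also expected the phenyl group to give up some conjugation at the transition state. The forecaster concluded that these costs would put the barrier above those of nitrones adding to simple monosubstituted alkenes. The forecaster reasoned that across the whole step two pi bonds would become two sigma bonds with a release of energy. It expected the quaternary carbon and the lost conjugation to offset part of that release.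

The setting, unless another is named: electronic energy, ωB97M-V/def2-TZVP//B3LYP-D3(BJ)/def2-SVP, the gas phase, with a barrier measured from the separated molecules. The calculation gives an 8.3 kcal/mol barrier above the separated molecules, in electronic energy at ωB97M-V/def2-TZVP//B3LYP-D3(BJ)/def2-SVP in the gas phase. For the climb to the saddle point, the blind forecast of 17.5 kcal/mol for the barrier in electronic energy above the separated molecules at ωB97M-V/def2-TZVP//B3LYP-D3(BJ)/def2-SVP in the gas phase turned out 9.2 kcal/mol too high.

The zero-point correction comes first and yields a 9.7 kcal/mol barrier above the separated molecules, in electronic energy with zero-point energy at ωB97M-V/def2-TZVP//B3LYP-D3(BJ)/def2-SVP in the gas phase. Passing to enthalpy, the computed value is a 9.2 kcal/mol barrier above the separated molecules, in enthalpy at ωB97M-V/def2-TZVP//B3LYP-D3(BJ)/def2-SVP in the gas phase. Next in the sequence stands a 23.2 kcal/mol barrier above the separated molecules, in free energy (harmonic, 1 atm) at ωB97M-V/def2-TZVP//B3LYP-D3(BJ)/def2-SVP in the gas phase. The low modes, treated anew, yield a 23.9 kcal/mol barrier above the separated molecules, in free energy (low modes after Grimme, 1 atm) at ωB97M-V/def2-TZVP//B3LYP-D3(BJ)/def2-SVP in the gas phase. A standard state is the reference to which every species in a free energy is referred: for a dissolved species, a fixed number of moles per litre, and for a gas, a fixed pressure. On the molar reference, the harmonic treatment yields a 21.3 kcal/mol barrier above the separated molecules, in free energy (harmonic, 1 M) at ωB97M-V/def2-TZVP//B3LYP-D3(BJ)/def2-SVP in the gas phase. The low-mode treatment on that same reference yields a 22.0 kcal/mol barrier above the separated molecules, in free energy (low modes after Grimme, 1 M) at ωB97M-V/def2-TZVP//B3LYP-D3(BJ)/def2-SVP in the gas phase.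

The step ends at a -39.4 kcal/mol reaction energy between the separate, relaxed molecules of the two sides, in electronic energy at ωB97M-V/def2-TZVP//B3LYP-D3(BJ)/def2-SVP in the gas phase. The blind forecast of -30.0 kcal/mol for the reaction energy in electronic energy between the separate, relaxed molecules of the two sides at ωB97M-V/def2-TZVP//B3LYP-D3(BJ)/def2-SVP in the gas phase turned out 9.4 kcal/mol too high. The path shows a -33.1 kcal/mol reaction energy between the minima at the two ends of the path, in electronic energy at ωB97M-V/def2-TZVP//B3LYP-D3(BJ)/def2-SVP in the gas phase. Its ends also show a -28.1 kcal/mol reaction energy between the minima at the two ends of the path, in electronic energy at B3LYP-D3(BJ)/def2-SVP in the gas phase.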